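Notes to self, reacting atoms of this step. The ylide `[CH:7]#[N+:9][CH2-:2]` has one hydrogen on C7, and C7 is triple-bonded to N9. N9 bears the positive charge and is singly bonded to C2, a methylene end with the negative charge. The alkyne `c1ccc(CC[C:4]#[CH:8])cc1` has a hydrogen on its terminal carbon C8, and its internal carbon C4 carries a two-carbon chain ending in a phenyl ring. As drawn: `[CH:7]#[N+:9][CH2-:2].c1ccc(CC[C:4]#[CH:8])cc1>>c1ccc(CC[C:4]2=[CH:8][CH:7]=[N:9][CH2:2]2)cc1`. As drawn, from left to right, this step is a 1,3-dipolar cycloaddition of a nitrile ylide to an alkyne. Two bonds form: C7-C8 ties the hydrogen-bearing end of the ylide to the terminal alkyne carbon, and C2-C4 ties the methylene end to the substituted alkyne carbon. New in the product `c1ccc(CC[C:4]2=[CH:8][CH:7]=[N:9][CH2:2]2)cc1` is a five-membered ring of C2, C4, C8, C7 and N9. C8-C4, a triple bond in the alkyne, is a double bond in that ring, and the carbon-nitrogen link between C7 and N9 is also double. N9 and C2 carry no formal charge in the product. C4 bears the chain, C8 and C7 one hydrogen each, and C2 two hydrogens. Gas phase, electronic energies, barriers from the separated molecules; the geometries come from B3LYP-D3(BJ)/def2-SVP. At B3LYP-D3(BJ)/def2-SVP this step's barrier is 5.9 kcal/mol, at ωB97M-V/def2-TZVP 8.4 kcal/mol: a move by +2.5 kcal/mol. That move has a median of +2.8 kcal/mol in its class (143 steps computed alike) and runs from +2.2 kcal/mol to +3.5 kcal/mol in eight of ten: this step lies inside that span. The barrier at ωB97M-V/def2-TZVP of a next step computed alike is estimated by its barrier at B3LYP-D3(BJ)/def2-SVP with the class's median added, give or take 0.7 kcal/mol: the sum lay that near in eight of ten or more of the steps counted. With nothing added this step's barrier at B3LYP-D3(BJ)/def2-SVP lies 2.5 kcal/mol from the one at ωB97M-V/def2-TZVP; the class's median brings it to 8.7 kcal/mol, which is 0.3 kcal/mol off: within the allowance. This step belongs to the 143 steps counted.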